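On seeing the two structures, the forecaster thought of a ring closure in which a three-atom unit adds across an alkene. The reaction is `C1CC1[C:2]#[N+:6][O-:7].C/[CH:3]=[CH:4]/C=O>>C[C@@H:3]1[O:7][N:6]=[C:2](C2CC2)[C@H:4]1C=O`, and partner A is `[O-:7][N+:6]#[C:2]C1CC1`, which bears C2, N6 and O7, and partner B is `C/[CH:3]=[CH:4]/C=O`, which bears C3 and C4. As drawn, two bonds form, C2-C4 and O7-C3, and the product holds a five-membered ring with the cyclopropyl group on C2, the formyl group on C4 and the methyl group on C3.

The forecaster reasoned, mistakenly, that C4 should be the site of the better orbital overlap because it carries the formyl group, which in fact puts the larger LUMO coefficient on the far carbon, C3. It expected the carbon-carbon contact to be the tighter of the two at the saddle point. For the oxygen end, the forecaster argued that the methyl-bearing carbon should be less activated (the same mistake, as it is the more electrophilic carbon of the alkene), and that bonds from oxygen to carbon would tend to trail in additions of this type. The oxygen-carbon contact was therefore expected to be the wider one. On the energy side, the forecaster assumed that the conjugated aldehyde would bring the empty orbital of the alkene down and so help the reaction, while the methyl and cyclopropyl groups would each hold it back a little. It also reasoned that counting from the complex of the two molecules would add something to the barrier compared with counting from the free molecules. From the stretched contacts and the energy that ring closure should release, the forecaster concluded that the saddle point would be early.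

The geometry comes first. At the saddle point the reacting atoms form a ring of five atoms, with the formyl group s-trans to the reacting double bond beside it, and the structure carries a single imaginary frequency of 401i cm-1. The optimised structure has C2-C4 measuring 2.22 Å at the transition state. On this contact, the forecast of 2.20 Å for C2-C4 came out 0.02 Å too short, which counts as a hit. At the other end of the new ring the same structure shows O7-C3 measuring 2.19 Å. The forecast of 2.50 Å for O7-C3 came out 0.31 Å too long. For reference, the ring once closed has C2-C4 measuring 1.52 Å at the product end of the path and O7-C3 measuring 1.46 Å.

How far the bonding has changed at this geometry is a separate question from distance, and a convention is needed: by bond order is meant the Wiberg bond order in the IAO basis, by charge the IAO charge, at B3LYP-D3(BJ)/def2-SVP. With that convention, the bond order of C2-C4 at the transition state, 0.26, and that of O7-C3, 0.27, are about the same. Expressed as progress, C2-C4 has made 28% of its change in bond order at the transition state, and O7-C3 has made 29% of its change in bond order. The bonds that are already present in the two molecules have responded as well: the analysis returns a C2-N6 bond order of 2.11, a C4-C3 bond order of 1.51 and an O7-N6 bond order of 1.36. Charge moves between the molecules too, for partner A has given up 0.03 e of charge at the transition state. Concerning the position of the saddle point along the path, the blind forecast that the transition state would be early holds: this is an early transition state.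

The orbital energies bear on the direction of the interaction between the two molecules, and here the gap from the HOMO of partner B to the LUMO of partner A at B3LYP-D3(BJ)/def2-SVP, 7.3 eV, is larger than the gap from the HOMO of partner A to the LUMO of partner B at B3LYP-D3(BJ)/def2-SVP, 4.9 eV.

What remains is the energy. Its convention is stated once: the level is ωB97M-V/def2-TZVP//B3LYP-D3(BJ)/def2-SVP in the gas phase and the energies are given in electronic energy, unless something else is named; a barrier is counted from the complex of the two partners. A decomposition is available from the free molecules, in which the 19.8 kcal/mol of electronic energy to distort partner A, the 4.9 kcal/mol of electronic energy to distort partner B and the electronic interaction energy of -19.5 kcal/mol between them add up to the barrier of 5.2 kcal/mol in electronic energy above the separated molecules at B3LYP-D3(BJ)/def2-SVP in the gas phase. Across the whole step the calculation finds a reaction energy of -38.4 kcal/mol in electronic energy between the minima at the two ends of the path at ωB97M-V/def2-TZVP//B3LYP-D3(BJ)/def2-SVP in the gas phase. The climb itself comes out as a barrier in electronic energy above the complex of the two partners at ωB97M-V/def2-TZVP//B3LYP-D3(BJ)/def2-SVP in the gas phase that comes to 16.0 kcal/mol. As to this last quantity, the blind forecast of 13.0 kcal/mol for the barrier in electronic energy above the complex of the two partners at ωB97M-V/def2-TZVP//B3LYP-D3(BJ)/def2-SVP in the gas phase came out 3.0 kcal/mol too low.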